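`O=[C:1]1[CH2:5][CH2:4][C@H:8]1F`

C1 bears the carbonyl oxygen. Next to it stands C8, which carries a fluorine atom and one hydrogen and is a stereocentre as drawn. The other two carbons, C4 and C5, are methylene groups with no further substituent. C5 is joined to C1, C4 is joined to C8, and C4 and C5 are joined to each other. The ring of `O=[C:1]1[CH2:5][CH2:4][C@H:8]1F` has four members. The step drawn here, read from left to right, is a [2+2] cycloreversion of a cyclobutanone to a ketene and an alkene. The products are `O=[C:1]=[CH:8]F`, which keeps the oxygen and the fluorine, and `[CH2:5]=[CH2:4]`, built from the two methylene groups. Two ring bonds break, C8-C4 and C5-C1. C8-C1 rises to a double bond, and C4-C5 rises to a double bond. The carbon-oxygen double bond is drawn on both sides of the arrow.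

From these structures the forecaster reasoned that the carbonyl group would dictate the order of the two bond breakings. It expected C8-C4 to go first. The forecaster argued that stretching this bond would let C8 take on negative charge shared with the carbonyl oxygen. The C4 end was thought to be the electron-poor partner. The fluorine on C8 was thought to tolerate the charge through its inductive pull and to reinforce the choice. C5-C1 was thought to lag behind and to break only once the ketene had partly formed. The forecaster pictured two recognizable stages on a path through a single transition state. The first stage should show a long C8-C4 with C5-C1 still intact, and the second should bring the collapse of C5-C1 with release of ethylene. The forecaster judged the step to be clearly uphill overall. It reasoned that this would push the transition state late, with the ring already opened and the ketene geometry set. It guessed a figure for the barrier from the trade of two strong carbon-carbon sigma bonds for pi bonds.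

As a basis for all that comes next, energies are given in electronic energy at B3LYP-D3(BJ)/def2-SVP in the gas phase, unless something else is named, and a barrier is counted from the minimum at the reactant end of the path. In the account of the ring bonds, charges are IAO charges and bond orders are Wiberg bond orders in the IAO basis. What there is to look at along the path is the pair C8-C4 and C5-C1. 50% into the stretch of the path in which the bonds change, the electronic energy at B3LYP-D3(BJ)/def2-SVP in the gas phase stands at 53.1 kcal/mol above the minimum at the reactant end of the path; C8-C4 is 2.54 Å long (bond order 0.34), C5-C1 is 1.65 Å long (0.71). Where does the transition state lie? The transition state lies at 56% of the stretch of the path in which the bonds change. How do the two ring bonds stand at that saddle point? 56% into the stretch of the path in which the bonds change, the electronic energy at B3LYP-D3(BJ)/def2-SVP in the gas phase stands at 53.4 kcal/mol above the minimum at the reactant end of the path; C8-C4 is 2.60 Å long (bond order 0.26), C5-C1 is 1.72 Å long (0.62). The saddle point has a barrier in electronic energy above the minimum at the reactant end of the path at B3LYP-D3(BJ)/def2-SVP in the gas phase that comes to 53.4 kcal/mol, set beside a barrier in electronic energy above the minimum at the reactant end of the path at ωB97M-V/def2-TZVP//B3LYP-D3(BJ)/def2-SVP in the gas phase that comes to 59.8 kcal/mol. Turning to that figure, the blind forecast of 54.0 kcal/mol for the barrier in electronic energy above the minimum at the reactant end of the path at B3LYP-D3(BJ)/def2-SVP in the gas phase lies 0.6 kcal/mol over the calculated value and counts as a hit. The blind forecast that the transition state would be late does not hold: judged by how far the bond changes have come, the transition state is central.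

Do the two ring bonds change together or one after the other? C8-C4 reaches half of its change at 38% of the stretch of the path in which the bonds change, while C5-C1 reaches half of its change at 63% of that stretch. At the transition state, C8-C4 is further along than C5-C1. On the sequence, the blind forecast that C8-C4 would change before C5-C1 along the path holds: along the path C8-C4 changes before C5-C1. As for the shape of the whole profile, the forecast that the path would run in two stages does not hold: the path has a single stage.

One more look at the ring bonds belongs at the close of the stretch in which they change. 100% into the stretch of the path in which the bonds change, the electronic energy at B3LYP-D3(BJ)/def2-SVP in the gas phase stands at 43.2 kcal/mol above the minimum at the reactant end of the path; C8-C4 is 2.96 Å long (bond order 0.01), C5-C1 is 2.47 Å long (0.09). The point at 100% of that stretch is not the path's end: its energy stands 3.9 kcal/mol above the minimum at the product end of the path. The step carries a reaction energy in electronic energy between the minima at the two ends of the path at B3LYP-D3(BJ)/def2-SVP in the gas phase that comes to 39.3 kcal/mol.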